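`[NH2+]=[CH:9][NH:5][O-:6].[H][H]`

Three bonds carry this step: C9-Ha forms, O6-Hb forms, and Ha-Hb breaks. The starting materials are `[NH2+]=CN[O-]` and `[H][H]`, and the product is `NCNO`; with labels the whole change reads `[NH2+]=[CH:9][NH:5][O-:6].[H][H]>>N[CH2:9][NH:5][OH:6]`. In the drawn reactant, C9 is double-bonded to a positively charged nitrogen and single-bonded to N5, and N5 carries the negatively charged O6. The positive and the negative end of the molecule are thus held apart by two atoms only. The hydrogen molecule is split across them: Ha goes to carbon, Hb goes to oxygen, and both formal charges are gone in the product. At the saddle point the reacting atoms C9, N5, O6, Hb and Ha form a ring of five atoms.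

For somebody who wants to add hydrogen across such a fragment with no catalyst, the practical question is how high the climb is. A second question comes with it: how much does the answer move when the same structures are handed to another functional with another basis set?

One convention comes ahead of the energies: energies are given in electronic energy at B3LYP-D3(BJ)/def2-SVP in the gas phase, unless something else is named, and a barrier is counted from the separated molecules. For the geometry's own level the calculation gives a 26.5 kcal/mol barrier in electronic energy above the separated molecules at B3LYP-D3(BJ)/def2-SVP in the gas phase.

The other two levels are single points on those same optimised structures, the saddle point and the minima alike. Taking one functional after another, the calculation gives a 33.0 kcal/mol barrier in electronic energy above the separated molecules at M06-2X/def2-TZVP//B3LYP-D3(BJ)/def2-SVP in the gas phase. Set against the starting value, going from B3LYP-D3(BJ)/def2-SVP to M06-2X/def2-TZVP//B3LYP-D3(BJ)/def2-SVP, in electronic energy in the gas phase, raises the barrier, counted from the separated molecules, by 6.5 kcal/mol. Next the calculation gives a 30.3 kcal/mol barrier in electronic energy above the separated molecules at ωB97M-V/def2-TZVP//B3LYP-D3(BJ)/def2-SVP in the gas phase. According to the calculation, going from B3LYP-D3(BJ)/def2-SVP to ωB97M-V/def2-TZVP//B3LYP-D3(BJ)/def2-SVP, in electronic energy in the gas phase, raises the barrier, counted from the separated molecules, by 3.8 kcal/mol.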